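`CC(=O)[CH:2]=[N+:8]=[N-:5].COC[C:9](C)=[CH2:7]`

The ring in which the bonds change has five atoms: C2, N8 and N5 from one molecule, C7 and C9 from the other. One molecule is diazoacetone, `CC(=O)[CH:2]=[N+:8]=[N-:5]`. Its chain of three atoms runs from C2 through N8 to N5, with a double bond drawn between each neighbouring pair, a formal positive charge on N8 and a formal negative charge on N5. C2 carries one hydrogen and an acetyl group, whose carbonyl carbon is bonded directly to C2. The other molecule, `COC[C:9](C)=[CH2:7]`, has a carbon-carbon double bond between C7 and C9. C7 is a methylene end with two hydrogens. C9 bears no hydrogen and carries a methyl group and a methoxymethyl group; the latter is attached through its methylene carbon, which places the ether oxygen two bonds from C9.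

Two bonds form: C2-C9 joins the diazo carbon to the substituted alkene carbon, and N5-C7 joins the terminal nitrogen to the methylene end. C2-N8 drops to a single bond, and C9-C7 drops to a single bond. As drawn, N8 and N5 are doubly bonded on both sides of the arrow, and the formal charges are gone from the product.

The product, `COC[C@:9]1(C)[C@@H:2](C(C)=O)[N:8]=[N:5][CH2:7]1`, is a five-membered ring of three carbons and two adjacent nitrogens, in the sequence C2, N8, N5, C7, C9. The acetyl group stays on C2, beside its one hydrogen, and C2 is bonded to N8 and C9. C7 is now a ring methylene between N5 and C9. C9 is a quaternary ring carbon that keeps its methyl and methoxymethyl groups. C2 and C9 are neighbouring stereocentres, and the drawing fixes a configuration at each.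

This reaction's class has a card, which rests on 55 reactions of our own computing; each is, as drawn, a 1,3-dipolar cycloaddition of a diazo compound to an alkene, and has a path that joins its two ends; all of them are computed here along the path that bonds the substituted carbon of the alkene to the carbon end of the dipole, pair a diazo compound with a 1,1-disubstituted alkene, and vary in the group on the diazo carbon and in the second group on the carbon that bears a methyl group. At ωB97M-V/def2-TZVP//B3LYP-D3(BJ)/def2-SVP in the gas phase, all energies are electronic; a barrier counts from the separated molecules. On the card the middle eight tenths of the barriers run from 13.5 kcal/mol to 24.3 kcal/mol, around a median of 18.8 kcal/mol. As an estimate for a member left out, the median of the others has a mean absolute error of 3.3 kcal/mol; for 47% of the members it lies within two kcal/mol. For this reaction the estimate, the median of the other members, is 18.7 kcal/mol. The calculation gives a barrier of 21.2 kcal/mol. That lies inside the span of the card's middle eight tenths. At 2.5 kcal/mol too low, the estimate's miss is smaller than the card's mean error of 3.3 kcal/mol. At the saddle point, for C2-C9 the card's middle eight tenths run from 2.23 Å to 2.31 Å, the card's estimate is 2.27 Å, the calculated length 2.27 Å; for N5-C7 the card's middle eight tenths run from 2.04 Å to 2.27 Å, the card's estimate is 2.12 Å, the calculated length 2.14 Å. The saddle point is early, judged by how far the bond changes have come.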